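`C=C[C:8]([CH:3]=[CH2:6])=[O:9].C1C[CH:7]=[CH:2]1`

Bonds to make and bonds to rework, by label: C6-C2, O9-C7, C3-C8, C6-C3, C8-O9 and C2-C7, all in this reaction: `C=C[C:8]([CH:3]=[CH2:6])=[O:9].C1C[CH:7]=[CH:2]1>>C=C[C:8]1=[CH:3][CH2:6][C@H:2]2CC[C@H:7]2[O:9]1`. As drawn, from left to right, this step is a hetero-Diels-Alder reaction of a heterodiene with an alkene.

The left-hand molecule, `C=C[C:8](=[O:9])[CH:3]=[CH2:6]`, is a ketone: C8 carries O9 by a double bond and has a vinyl group on each side. One vinyl group is labelled, with C3 as its inner carbon, bearing one hydrogen, and C6 as its terminal methylene carbon. The other vinyl group has no labels, and none of its bonds is on my list. The heterodiene is the chain O9, C8, C3, C6: four atoms with a double bond at each end and the single bond C3-C8 in the middle.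

The right-hand molecule, `[CH:7]1=[CH:2]CC1`, is cyclobutene: a four-membered ring in which C2 and C7 share the one double bond, each bearing one hydrogen, and two methylene groups close the ring. C2 and C7 carry no substituent.

Two bonds form: C6-C2 joins the methylene end of the heterodiene to one alkene carbon, and O9-C7 joins the oxygen to the other. C3-C8 rises to a double bond. C6-C3 drops to a single bond, C8-O9 drops to a single bond, and C2-C7 drops to a single bond.

New in `C=C[C:8]1=[CH:3][CH2:6][C@H:2]2CC[C@H:7]2[O:9]1` is a six-membered ring of O9, C8, C3, C6, C2 and C7, fused to the four-membered ring at C2-C7. C8 now bears the ring oxygen, the unlabelled vinyl group and its double bond to C3; C6 is a ring methylene; C2 and C7 are stereocentres with one hydrogen each, and C7 bears the oxygen.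

Electronic energies in the gas phase, barriers from the separated molecules; both levels on geometries from B3LYP-D3(BJ)/def2-SVP. This step's barrier is 12.0 kcal/mol at B3LYP-D3(BJ)/def2-SVP and 15.3 kcal/mol at B3LYP-D3(BJ)/def2-TZVP: it moves by +3.3 kcal/mol. Over 153 steps of the class, computed alike, that change has a median of +3.8 kcal/mol; its middle eight tenths run from +3.0 kcal/mol to +4.5 kcal/mol: this step lies inside that span. The barrier at B3LYP-D3(BJ)/def2-SVP with the class's median added came within 0.8 kcal/mol of the barrier at B3LYP-D3(BJ)/def2-TZVP in eight of ten or more of these steps: allow for as much on a next step of the class. For this step the sum is 15.8 kcal/mol and the barrier at B3LYP-D3(BJ)/def2-TZVP 15.3 kcal/mol: 0.5 kcal/mol apart, within the allowance.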